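`Clc1cccc([C:6]2=[C:5](Cl)[C:7](=[O:9])[C:1](=[O:3])[O:10]2)c1`

Start with what sits at the reacting atoms, and you can read it all from the drawing: C1 and C7 each carry a carbonyl oxygen, O3 and O9, a chlorine sits on C5, and on C6 sits a phenyl ring with a chlorine at its meta position. The reaction as drawn is `Clc1cccc([C:6]2=[C:5](Cl)[C:7](=[O:9])[C:1](=[O:3])[O:10]2)c1>>[O+:3]#[C-:1].Clc1cccc([C:6](=[O:10])[C:5](Cl)=[C:7]=[O:9])c1`. As drawn, from left to right, this step is a loss of carbon monoxide from a furan-2,3-dione to an alpha-oxoketene.

What is the reactant? It is a five-membered ring of four carbons and one oxygen. O10 links C6 to C1, which makes C1 the carbonyl carbon of an ester group, and C1 is bonded to C7, the carbonyl carbon of a ketone group. C7 is bonded to C5, and C5 is double-bonded to C6. What are the products? One is carbon monoxide, made of C1 and O3, drawn with a triple bond, a positive charge on O3 and a negative charge on C1. The other is an open chain. Which bonds break? Two: O10-C1 and C1-C7, the bonds that tie C1 into the ring. What happens at the remaining atoms? O10-C6 rises to a double bond, which gives a ketone group on the aryl-bearing C6. C5-C6 drops to a single bond. C7-C5 rises to a double bond, and C7 ends up double-bonded to both C5 and O9. Do any new bonds form? None as drawn: each bond of the products joins atoms already bonded in the reactant.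

The barriers told here are electronic energies, all at B3LYP-D3(BJ)/def2-SVP; every barrier is taken from the reactant at its lowest located minimum; no structure was relaxed in a solvent model: each such model acts on the gas-phase geometries as they are. For this step a barrier of 37.7 kcal/mol in a conductor-like polarizable continuum model of acetonitrile stands beside one of 38.9 kcal/mol in the SMD (solvation model based on density) continuum model of acetonitrile: a change of +1.2 kcal/mol. In the class as counted, 368 steps, the shift of the barrier has +1.2 kcal/mol as its median and +0.9 kcal/mol to +1.5 kcal/mol as the span of eight in ten; this step belongs to those counted and lies within that span. Should a further step of the class come up, add 1.2 kcal/mol to the value in the conductor-like model of acetonitrile, and the result estimates that step's barrier in the SMD model of acetonitrile; that estimate has a margin of 0.3 kcal/mol, the span's greatest distance from the median; what the margin covers is the shift's spread among the counted steps, not a model's error. Put to this step, the rule gives 37.7 kcal/mol plus 1.2 kcal/mol, or 38.9 kcal/mol: to the tenth the barrier computed in the SMD model of acetonitrile; had nothing been added, 1.2 kcal/mol would lie between the two.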